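How close does the end nitrogen of the diazo group have to come to the outer carbon of the alkene for the ring to start forming, and what does that closure cost?

The step as drawn is `C[C:1](/[CH:3]=[CH:5]/c1ccc(Br)cc1)=[N+:8]=[N-:7]>>C[C:1]1=[CH:3][C@H:5](c2ccc(Br)cc2)[N:7]=[N:8]1`. As drawn, from left to right, this step is a 1,5-electrocyclisation of a vinyldiazo compound to a 3H-pyrazole.

Start with the left-hand structure. The chain runs from the diazo carbon C1, which carries a methyl group, through C3 to C5, which carries a hydrogen and the para-bromophenyl group. N8 sits on C1, and N7 is the terminal nitrogen. The right-hand structure holds a five-membered ring. Its nitrogen atoms stand side by side, and the aryl group now sits on a ring carbon that also keeps its hydrogen.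

One bond forms, C5-N7, and no bond breaks. C5-C3 and C1-N8 drop to single bonds, while C3-C1 rises to a double bond. N8-N7 is drawn double on both sides. The aryl group stands directly on C5, one of the two atoms that join.

That leaves several open questions. How long is the new bond at the saddle point? Does it change alone, or do C3-C1, C5-C3 and N8-N7 shift with it? Does charge build up on either end of the new bond?

Charges are IAO charges and bond orders are Wiberg bond orders in the IAO basis, at B3LYP-D3(BJ)/def2-SVP. The optimised structures have C5-N7 measuring 2.27 Å at the transition state and C5-N7 measuring 1.49 Å at the product end of the path. The new bond stands at a bond order of 0.38 for C5-N7 at the transition state, and C5-N7 has made 34% of its change in bond order. Along the carbon chain the calculation gives a bond order of 1.48 for C3-C1 and a bond order of 1.34 for C5-C3. The nitrogen pair carries a bond order of 2.13 for N8-N7.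

Where on the path does this structure lie? This is an early transition state. Along the path the bonds change in one stage.

Now the charges at the two joining atoms. The carbon end carries -0.17 e on C5 at the reactant end of the path and -0.18 e on C5 at the transition state. The nitrogen end carries -0.12 e on N7 at the reactant end of the path and -0.10 e on N7 at the transition state.

What remains is the cost of closing the ring. For the energies, the setting, unless another is named: electronic energy, ωB97X-D/def2-SVP//B3LYP-D3(BJ)/def2-SVP, the gas phase, with a barrier measured from the minimum at the reactant end of the path. The closure costs a 24.4 kcal/mol barrier in electronic energy above the minimum at the reactant end of the path at ωB97X-D/def2-SVP//B3LYP-D3(BJ)/def2-SVP in the gas phase. And where does the step end? The ring closure comes out with a reaction energy of -9.1 kcal/mol in electronic energy between the minima at the two ends of the path at ωB97X-D/def2-SVP//B3LYP-D3(BJ)/def2-SVP in the gas phase.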